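`CC(=O)O[C:9]1=[C:5](C(F)(F)F)[C@@H:7]2CC[C@H:2]1[C:1]2=[O:6]`

What does exchanging the group on C9 do to the loss of carbon monoxide from this bridged ketone, in its barrier and at its transition state?

The single change is the group on C9: the acetoxy member carries an acetoxy group there, `CC(=O)O[C:9]1=[C:5](C(F)(F)F)[C@@H:7]2CC[C@H:2]1[C:1]2=[O:6]`, and the propyl member carries a propyl group, `CCC[C:9]1=[C:5](C(F)(F)F)[C@H:7]2CC[C@@H:2]1[C:1]2=[O:6]`. In both structures C9 is double-bonded to C5, C5 bears the trifluoromethyl group, and the carbonyl carbon C1 bridges C2 and C7. Two methylene carbons link C2 and C7 on the other side.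

The acetoxy member reacts as `CC(=O)O[C:9]1=[C:5](C(F)(F)F)[C@@H:7]2CC[C@H:2]1[C:1]2=[O:6]>>CC(=O)O[C:9]1=[CH:2]CC[CH:7]=[C:5]1C(F)(F)F.[C-:1]#[O+:6]`, and the propyl member as `CCC[C:9]1=[C:5](C(F)(F)F)[C@H:7]2CC[C@@H:2]1[C:1]2=[O:6]>>CCC[C:9]1=[CH:2]CC[CH:7]=[C:5]1C(F)(F)F.[C-:1]#[O+:6]`. As drawn, C7-C1 and C2-C1 break, and C1 leaves with O6 as carbon monoxide. C7-C5 and C9-C2 rise to double bonds, C1-O6 rises to a triple bond, and C5-C9 drops to a single bond. What remains is a six-membered ring with two carbon-carbon double bonds.

C9 keeps all its neighbours, so the changed group does not stand on an atom that loses a bond. It stands next to C2, which loses its bond to C1. C5 lies between C9 and C7, the other atom that loses a bond to C1.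

This leaves three questions. How high is the barrier in each member? How long is C2-C1, the bond nearest the changed group, at each transition state? And how long is C7-C1, the bond at the other bridgehead?

Here the level is ωB97M-V/def2-TZVP//B3LYP-D3(BJ)/def2-SVP in the gas phase, energies are told in electronic energy and a barrier is measured from the reactant at its lowest located minimum, save where something else is named. Between the two structures, from the propyl member to the acetoxy member the barrier in electronic energy above the reactant at its lowest located minimum at ωB97M-V/def2-TZVP//B3LYP-D3(BJ)/def2-SVP in the gas phase goes down by 1.4 kcal/mol, from 38.6 kcal/mol to 37.2 kcal/mol.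

Charges are IAO charges and bond orders are Wiberg bond orders in the IAO basis, at B3LYP-D3(BJ)/def2-SVP. The bond to look at now is C2-C1, beside the changed group. In the calculation, C2-C1 at the transition state of the acetoxy member, 2.15 Å, is longer than C7-C1, 2.06 Å. The propyl member has its own pair of distances: C7-C1 at the transition state of the propyl member, 2.07 Å, is shorter than C2-C1, 2.14 Å. As for the progress of its two bonds, at the transition state of the propyl member, C2-C1 and C7-C1 are about equally far along. Setting the members side by side, the two members are about the same in the C7-C1 distance, the C2-C1 distance, the charge on C7, the charge on C2 and the charge on C1, all at the transition state. On the position of the saddle along the path, the transition state is central in both members.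

The step ends in the diene and carbon monoxide, and there the reaction energy in electronic energy between the separate, relaxed molecules of the two sides at ωB97M-V/def2-TZVP//B3LYP-D3(BJ)/def2-SVP in the gas phase for the propyl member, 8.9 kcal/mol, is higher than that for the acetoxy member, 7.3 kcal/mol. For the level of the geometries, the barrier in electronic energy above the reactant at its lowest located minimum at B3LYP-D3(BJ)/def2-SVP in the gas phase for the acetoxy member, 34.5 kcal/mol, is lower than that for the propyl member, 35.7 kcal/mol.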